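The bonds at stake can be read from `N#Cc1ccc([N:5]2[CH2:7][C:4]2(C#N)C#N)cc1>>N#Cc1ccc([N+:5](=[CH2:7])[C-:4](C#N)C#N)cc1`: C4-C7 breaks and N5-C7 rises to a double bond. As drawn, from left to right, this step is a ring opening of an aziridine to an azomethine ylide. The reactant holds a three-membered ring of one nitrogen and two carbons. One ring carbon, C4, bears two cyano groups; the other, C7, is a methylene; N5 carries a benzene ring with a cyano group para to it. In the product as drawn the ring is gone: N5 has a formal positive charge and a double bond to C7, while C4 has a formal negative charge and keeps both cyano groups. The nitrogen stays bonded to both carbons, so the molecule remains whole, as an open chain of three atoms. How high does the saddle point between these two structures stand? From which point is that height counted, and how far does the number move when the method or the surrounding medium changes?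

A number needs its convention stated: unless something else is named, an energy here is an electronic energy at ωB97M-V/def2-TZVP on geometries from B3LYP-D3(BJ)/def2-SVP in the gas phase, and a barrier is counted from the reactant at its lowest located minimum. For this saddle point, the calculation gives a barrier in electronic energy above the reactant at its lowest located minimum at ωB97M-V/def2-TZVP//B3LYP-D3(BJ)/def2-SVP in the gas phase that comes to 33.5 kcal/mol. A second zero yields a barrier in electronic energy above the minimum at the reactant end of the path at ωB97M-V/def2-TZVP//B3LYP-D3(BJ)/def2-SVP in the gas phase that comes to 33.4 kcal/mol.

Which values appear at other levels of theory on these same structures? The barrier in electronic energy above the reactant at its lowest located minimum in the gas phase, always with the saddle point and the minima on both sides as optimised at B3LYP-D3(BJ)/def2-SVP, comes to 25.1 kcal/mol at B3LYP-D3(BJ)/def2-SVP, 25.6 kcal/mol at B3LYP-D3(BJ)/def2-TZVP, 34.1 kcal/mol at M06-2X/6-31G(d), 31.7 kcal/mol at ωB97X-D/6-311+G(d,p) and 33.5 kcal/mol at ωB97M-V/def2-TZVP. Each level can then be set against the level of the geometry itself, and three shifts result. In electronic energy in the gas phase, the change from B3LYP-D3(BJ)/def2-SVP to B3LYP-D3(BJ)/def2-TZVP//B3LYP-D3(BJ)/def2-SVP moves the barrier, counted from the reactant at its lowest located minimum, by 0.6 kcal/mol, which counts as about the same. Next, in electronic energy in the gas phase, the change from B3LYP-D3(BJ)/def2-SVP to M06-2X/6-31G(d)//B3LYP-D3(BJ)/def2-SVP raises the barrier, counted from the reactant at its lowest located minimum, by 9.0 kcal/mol. Then, in electronic energy in the gas phase, the change from B3LYP-D3(BJ)/def2-SVP to ωB97X-D/6-311+G(d,p)//B3LYP-D3(BJ)/def2-SVP raises the barrier, counted from the reactant at its lowest located minimum, by 6.6 kcal/mol.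

Four continuum treatments stand beside the gas phase, two for each of two solvents. Going from the gas phase to a conductor-like polarizable continuum model of toluene at B3LYP-D3(BJ)/def2-SVP, in electronic energy, moves the barrier, counted from the reactant at its lowest located minimum, by 0.9 kcal/mol, which counts as about the same; going from the gas phase to the SMD (solvation model based on density) continuum model of toluene at B3LYP-D3(BJ)/def2-SVP, in electronic energy, lowers the barrier, counted from the reactant at its lowest located minimum, by 1.2 kcal/mol. Going from the gas phase to a conductor-like polarizable continuum model of acetonitrile at B3LYP-D3(BJ)/def2-SVP, in electronic energy, lowers the barrier, counted from the reactant at its lowest located minimum, by 2.1 kcal/mol; going from the gas phase to the SMD (solvation model based on density) continuum model of acetonitrile at B3LYP-D3(BJ)/def2-SVP, in electronic energy, lowers the barrier, counted from the reactant at its lowest located minimum, by 1.9 kcal/mol.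

Where does the step lead? The step has a 0.8 kcal/mol reaction energy in electronic energy between the minima at the two ends of the path at B3LYP-D3(BJ)/def2-SVP in the gas phase. The ring opening has an 8.8 kcal/mol reaction energy in electronic energy between the minima at the two ends of the path at ωB97M-V/def2-TZVP//B3LYP-D3(BJ)/def2-SVP in the gas phase.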